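The alkyne `CC(=O)c1ccc([C:5]#[C:7]C)cc1` has two different groups on its triple bond: C5 bears the para-acetylphenyl ring and C7 bears a methyl group. In diazomethane, `[CH2:2]=[N+:3]=[N-:6]`, the carbon end C2 bears only two hydrogens; C2 is joined to N3, N3 to the terminal nitrogen N6, and N6 carries no substituent. As drawn, N3 has the formal positive charge and N6 the formal negative one. Both ends of this chain must bond to the two alkyne carbons, and two orientations are open. Path 2, `[CH2:2]=[N+:3]=[N-:6].CC(=O)c1ccc([C:5]#[C:7]C)cc1>>CC(=O)c1ccc([C:5]2=[C:7](C)[N:6]=[N:3][CH2:2]2)cc1`, joins C2 to C5 and N6 to C7. Path 1, `[CH2:2]=[N+:3]=[N-:6].CC(=O)c1ccc([C:5]#[C:7]C)cc1>>CC(=O)c1ccc([C:5]2=[C:7](C)[CH2:2][N:3]=[N:6]2)cc1`, joins C2 to C7 and N6 to C5. Either way two new bonds form, and the product is a five-membered ring holding C2, N3, N6, C5 and C7. In both products C2-N3 drops to a single bond, and the former triple bond between C5 and C7 is drawn double. The two products differ in the ring carbon bonded to the methylene carbon C2: the aryl-bearing C5 on path 2, the methyl-bearing C7 on path 1.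

Which of the two should have the lower barrier? The forecaster reasoned that the acetyl-bearing ring would draw electron density out of the triple bond. It reasoned that the ring-remote carbon C7 would carry the largest lobe of the accepting orbital. The forecaster judged that the methyl group would push back too weakly to change this. The forecaster thought that C2 should act as the nucleophilic end of the dipole and should bond to C7. It argued that the slim end N6 would approach the aryl-bearing carbon more comfortably than the methylene end. The forecaster expected that path 1 would have the lower barrier. What follows is electronic energy at ωB97M-V/def2-TZVP on geometries from B3LYP-D3(BJ)/def2-SVP in the gas phase, with each barrier counted from the complex of the two partners, wherever nothing else is named. The blind forecast that path 1 would have the lower barrier does not hold: the barrier in electronic energy above the complex of the two partners at ωB97M-V/def2-TZVP//B3LYP-D3(BJ)/def2-SVP in the gas phase on path 1, 22.2 kcal/mol, and that on path 2, 22.1 kcal/mol, are about the same.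

What do the two saddle points look like? A ring of five reacting atoms stands at the transition state of both paths. The bond orders are of Wiberg's kind, in the IAO basis, at B3LYP-D3(BJ)/def2-SVP. Path 2 is the place to start. The two distances to watch there are C2-C5 and N6-C7. The computed transition state of path 2 has C2-C5 at 2.25 Å and N6-C7 at 2.28 Å at the transition state of path 2, and on average the two forming bonds stand at 27% of their change in bond order. On path 1 the distances to watch are C2-C7 and N6-C5. The optimised structure of path 1 has C2-C7 at 2.15 Å and N6-C5 at 2.51 Å at the transition state of path 1, and on average the two forming bonds stand at 25% of their change in bond order.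

Now the two barriers side by side. The barrier in electronic energy above the complex of the two partners at ωB97M-V/def2-TZVP//B3LYP-D3(BJ)/def2-SVP in the gas phase of path 2 and that of path 1 lie 0.1 kcal/mol apart, which counts as about the same. Path 2 and path 1 lie too close to name a winner.

The two saddle points can still be compared bond by bond. On the balance between the two new bonds, the synchronicity at the transition state of path 1, 0.68, is smaller than that at the transition state of path 2, 0.91. C2-C7 is further along than N6-C5 at the transition state of path 1. On overall progress, the mean share of their change in bond order that the two forming bonds have made at the transition state of path 1, 25%, and that at the transition state of path 2, 27%, are about the same. As for the position on the path, the transition state is early in both paths. Turning to the two products, the reaction energy in electronic energy between the minima at the two ends of the path at ωB97M-V/def2-TZVP//B3LYP-D3(BJ)/def2-SVP in the gas phase on path 1, -51.4 kcal/mol, and that on path 2, -51.9 kcal/mol, are about the same.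

One further pair of numbers belongs to the method that produced the geometries. In the calculation, path 1 comes to a barrier of 19.6 kcal/mol in electronic energy above the complex of the two partners at B3LYP-D3(BJ)/def2-SVP in the gas phase on path 1. Path 2 comes to a barrier of 20.7 kcal/mol in electronic energy above the complex of the two partners at B3LYP-D3(BJ)/def2-SVP in the gas phase on path 2.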